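Bonds to sort out in `COC(=O)[CH:4]=[N+:1]=[N-:9].FC(F)(F)[N:8]=[CH2:5]>>COC(=O)[C@H:4]1[N:1]=[N:9][N:8](C(F)(F)F)[CH2:5]1`: C4-C5 and N9-N8 are the two new ones, C4-N1 drops to a single bond, and C5-N8 drops to a single bond. N1-N9 is drawn double on both sides of the arrow, and I give it no word of change here. As drawn, from left to right, this step is a 1,3-dipolar cycloaddition of a diazo compound to an imine.

The diazo compound is `COC(=O)[CH:4]=[N+:1]=[N-:9]`. Its carbon C4 carries one hydrogen and the methyl ester group, attached through the carbonyl carbon, and it is double-bonded to N1. N1 carries the formal plus charge and the terminal nitrogen N9 the formal minus charge, and these three atoms are the unit that reacts on this side. The imine is `[CH2:5]=[N:8]C(F)(F)F`. C5 is a methylene end: two hydrogens, plus its double bond to N8. N8 carries the trifluoromethyl group, attached through that group's carbon. Neither C5 nor N8 has a formal charge, and these two atoms are the unit that reacts on the other side. The pairing as drawn is carbon to carbon and nitrogen to nitrogen: C4 goes with C5, and N9 goes with N8.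

The product is `COC(=O)[C@@H:4]1[CH2:5][N:8](C(F)(F)F)[N:9]=[N:1]1`. What is new in it is a ring of five atoms, closed by the new bonds C4-C5 and N9-N8, and the formal charges on N1 and N9 are gone. C4 is now a stereocentre bearing hydrogen, the ester group, N1 and C5. N8 now bears the trifluoromethyl group, C5 and N9, and C5 is a ring methylene between C4 and N8.

Counted from the separated molecules: electronic energies, gas phase, geometries from B3LYP-D3(BJ)/def2-SVP throughout. -1.9 kcal/mol: by so much this step's barrier moves from M06-2X/def2-TZVP, 15.5 kcal/mol, to ωB97M-V/def2-TZVP, 13.6 kcal/mol. In its class, 46 steps computed alike, the same change comes to -1.7 kcal/mol in the median and to between -2.4 kcal/mol and -0.9 kcal/mol in eight of ten: this step lies inside that span. A next step of this class computed alike: its barrier at M06-2X/def2-TZVP plus the class's median, give or take 0.8 kcal/mol, is what to expect at ωB97M-V/def2-TZVP: it held in eight of ten or more of these steps. For this step the sum is 13.8 kcal/mol and the barrier at ωB97M-V/def2-TZVP 13.6 kcal/mol: 0.2 kcal/mol apart, within the allowance; without the median added the miss is 1.9 kcal/mol; this step is one of the 46 steps counted.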